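Bonds to account for in `C[C:1]#[C:9]C.C1CC1[S:2][OH:8]>>C/[CH:1]=[C:9](\C)[S@@:2](C1CC1)=[O:8]`: C1-H8 and C9-S2 form, O8-H8 breaks. The step drawn here, read from left to right, is a syn addition of a sulfenic acid to an alkyne over five centres, giving the vinyl sulfoxide. In the alkyne, C1 and C9 are joined by the triple bond, each carries a methyl group, and the two ends are alike as drawn. The acid has a three-membered carbon ring on S2; S2 also carries O8, which holds H8. Note for later: in the acid, sulfur has just two single bonds, one to the ring carbon and one to O8. In the product, C1 bears the former H8 and its methyl, C9 bears S2 and its methyl, C1-C9 is drawn as a double bond with the two methyl groups on the same side, and the sulfur-oxygen bond is drawn double. S2 is now a stereocentre, drawn with one defined configuration, carrying O8, the ring and C9. B3LYP-D3(BJ)/def2-SVP for energies, geometries and harmonic frequencies alike, ideal gases at 298.15 K and 1 atm each; in this class two molecules meet at the saddle point, and barriers count from the separated molecules. Three terms lead from the electronic barrier to the free energy of activation: zero-point energy, thermal enthalpy, and minus the temperature times the entropy, each as a change. This step's barrier: 12.2 kcal/mol in electronic energy, 22.2 kcal/mol in free energy; the correction is +10.0 kcal/mol. Two molecules become one unit at the saddle point, so free motion turns into vibration: the entropy term alone comes to +12.2 kcal/mol. Four in five corrections among 338 counted steps of this class fall between +9.4 kcal/mol and +12.2 kcal/mol; the median is +10.7 kcal/mol; the step told here lies inside that range. The class's lesson for a further step: electronic barrier plus 10.7 kcal/mol for the barrier in free energy; a margin of 1.5 kcal/mol covered at least four in five counted steps. This step's own sum, 22.9 kcal/mol, misses the computed 22.2 kcal/mol by 0.7 kcal/mol: inside the margin.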